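`CS(=O)(=O)[N:3]=[N+:4]=[N-:1].c1cc([C:6]#[CH:8])ccn1>>CS(=O)(=O)[n:3]1[n:4][n:1][cH:8][c:6]1-c1ccncc1`

`C[N:3]=[N+:4]=[N-:1].c1cc([C:6]#[CH:8])ccn1>>C[n:3]1[n:4][n:1][cH:8][c:6]1-c1ccncc1`

The two reactions shown share their class: either one, taken from left to right as drawn, is a 1,3-dipolar cycloaddition of an azide to an alkyne.

The methylsulfonyl member and the methyl member have the same alkyne on the left-hand side: `[CH:8]#[C:6]c1ccncc1`, a pyridine ring that carries an ethynyl group on the carbon opposite its ring nitrogen. C6 is the alkyne carbon bonded to that ring, and C8 is the terminal alkyne carbon, which bears a hydrogen. The second molecule on each left-hand side is an azide, an unbranched chain of three nitrogen atoms, N3, N4 and N1, with a formal positive charge on N4 and a formal negative charge on N1. Each right-hand side has a single molecule, with a five-membered ring that runs N3, N4, N1, C8, C6 and back to N3. This ring has two bonds that the left-hand side lacks: N3-C6 and N1-C8. No bond is gone in either reaction. C6-C8 is a triple bond on the left and a ring bond on the right; N4-N1 is a double bond on the left and a ring bond on the right. The one group that is changed is the group on N3: a methylsulfonyl group, bonded through sulfur, in the methylsulfonyl member, and a methyl group, bonded through carbon, in the methyl member. On the left-hand side it sits on N3 at the end of the azide chain. On the right-hand side it sits on the ring atom N3, directly on an atom of the new bond N3-C6.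

Lower means further towards the negative; at 1.0 kcal/mol or less apart, two reaction energies are too close to call; both reaction energies are defined alike: the difference between the separate, relaxed molecules of the two sides, with the left-hand side subtracted; the reaction energies compared are electronic ones, from the single level B3LYP-D3(BJ)/def2-SVP; the four numbers rest on the structures optimised in the gas phase. The reaction energies in the gas phase are -66.7 kcal/mol (the methylsulfonyl member) and -74.2 kcal/mol (the methyl member); the difference comes to 7.5 kcal/mol, and the lower value belongs to the methyl member. For the reaction energy in a conductor-like polarizable continuum model of acetonitrile the calculation returns -65.8 kcal/mol for the methylsulfonyl member and -76.4 kcal/mol for the methyl member; the two differ by 10.6 kcal/mol, with the methyl member the lower. The difference, the methyl member's reaction energy less the methylsulfonyl member's, is itself a reaction energy: that of a formal exchange, the methyl member's reaction run forwards and the methylsulfonyl member's run backwards. The methylsulfonyl member's reaction energy shifts by +0.9 kcal/mol between the gas phase and the conductor-like model of acetonitrile; the methyl member's shifts by -2.2 kcal/mol: the difference goes from -7.5 kcal/mol to -10.6 kcal/mol, a change of 3.1 kcal/mol. For this class the count runs over 420 pairs, which draw on 327 reactions: the median sizes are 1.2 kcal/mol for the shift of a reaction energy and 0.4 kcal/mol for the change of a difference; in eight pairs out of ten the change stays at 1.0 kcal/mol or less; a lower member can be named in the gas phase in 264 pairs: in the conductor-like model of acetonitrile the same member is lower in 215, the other in 1, and the call is too close in 48; this pair was itself counted. Looking ahead to the next pair of this class, the difference in the gas phase is kept as the estimate in the conductor-like model of acetonitrile, with 1.0 kcal/mol either way covering eight cases out of ten; of the 264 ranked pairs the ranking survives in 215; for a single reaction energy the median shift is 1.2 kcal/mol, two times the difference's 0.4 kcal/mol or more; what is measured is the change of medium, not the error of the continuum model. Carried over unchanged, this pair's difference would be off by 3.1 kcal/mol, outside the 1.0 kcal/mol allowed; and the methyl member keeps the lower reaction energy from the gas phase to the conductor-like model of acetonitrile.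

How often such an estimate holds was counted on some computed cases of the class; for further cases it may hold less often.

On the same geometries the more reliable ωB97M-V/def2-TZVP gives gas-phase reaction energies of -63.2 kcal/mol for the methylsulfonyl member and -74.5 kcal/mol for the methyl member.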